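`COC(=O)c1ccc(/[CH:2]=[CH:8]/[CH2:5][S:3][C:1]#[N:6])cc1`

Student: What happens to the thiocyanate group on this allyl chain, and how high is the climb?

Tutor: Start with what the drawing gives you. C2 carries a benzene ring, and that ring bears a methyl ester group at its para position. C2 is double-bonded to C8, and C8 is joined to the methylene carbon C5. C5 holds S3, and S3 is bound to C1, the carbon of the cyano group whose nitrogen is N6. The step as drawn is `COC(=O)c1ccc(/[CH:2]=[CH:8]/[CH2:5][S:3][C:1]#[N:6])cc1>>COC(=O)c1ccc([C@H:2]([CH:8]=[CH2:5])[N:6]=[C:1]=[S:3])cc1`. The step drawn here, read from left to right, is a [3,3]-sigmatropic rearrangement of an allylic cyanate or thiocyanate to an isocyanate or isothiocyanate.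

Comparing the two sides, N6-C2 forms and S3-C5 breaks. C8-C2 drops to a single bond, C5-C8 and C1-S3 rise to double bonds, and C1-N6 drops from a triple to a double bond.

Now take the forecaster's reasoning from those structures. The forecaster reasoned that C2, C8, C5, S3, C1 and N6 would form one cyclic transition state, with a single stage and no intermediate. The forecaster expected S3-C5 to change sooner than N6-C2. It reasoned that breaking S3-C5 would put partial positive charge on the allyl fragment, and that this charge would spread onto the benzylic C2 and into the ring. It thought that C2 would be losing conjugation with the ring, so it reasoned that N6-C2 would lag. The forecaster argued that the lost conjugation of the alkene with the ring would be set against a more stable isothiocyanate, and it concluded that the transition state would be central. It judged that the benzylic effect would lower the barrier somewhat from that of an unactivated allyl system.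

Now to the calculation. The level is B3LYP-D3(BJ)/def2-SVP in the gas phase and the energies are given in electronic energy, unless something else is named; a barrier is counted from the minimum at the reactant end of the path. The bond orders are of Wiberg's kind, in the IAO basis and the charges are IAO charges. The blind forecast that the path would run in one stage holds: the path has a single stage.

Look at S3-C5 and N6-C2: 26% into the stretch of the path in which the bonds change, the electronic energy at B3LYP-D3(BJ)/def2-SVP in the gas phase stands at 13.7 kcal/mol above the minimum at the reactant end of the path; N6-C2 is 2.54 Å long (bond order 0.08), S3-C5 is 2.41 Å long (0.52).

Where does the transition state lie? The transition state lies at 54% of the stretch of the path in which the bonds change. The blind forecast that the transition state would be central holds: the two forming and breaking bonds have made 55% of their change in bond order at the transition state, on average: by that measure (under 40% early, over 60% late) it is central; where it lies on the way, in per cent of the stretch, is another measure.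

How high is the top of the path? The calculation gives a barrier in electronic energy above the minimum at the reactant end of the path at ωB97M-V/def2-TZVP//B3LYP-D3(BJ)/def2-SVP in the gas phase that comes to 26.8 kcal/mol, and beside it a barrier in electronic energy above the minimum at the reactant end of the path at B3LYP-D3(BJ)/def2-SVP in the gas phase that comes to 18.3 kcal/mol. On the height of that climb, the blind forecast of 27.0 kcal/mol for the barrier in electronic energy above the minimum at the reactant end of the path at B3LYP-D3(BJ)/def2-SVP in the gas phase lies 8.7 kcal/mol over the calculated value.

Do the two bonds change together, or one after the other? The blind forecast that S3-C5 would change before N6-C2 along the path holds: along the path N6-C2 lags behind S3-C5. S3-C5 reaches half of its change at 31% of the stretch of the path in which the bonds change, and N6-C2 reaches half of its change at 63% of that stretch.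

Now look again at N6-C2 and S3-C5: 99% into the stretch of the path in which the bonds change, the electronic energy at B3LYP-D3(BJ)/def2-SVP in the gas phase stands at 3.4 kcal/mol above the minimum at the reactant end of the path; N6-C2 is 1.50 Å long (bond order 0.89), S3-C5 is 3.35 Å long (0.02). At 99% of that stretch the path is not yet at its end: the energy there lies 9.2 kcal/mol above the minimum at the product end of the path. The step as a whole carries a reaction energy of -5.8 kcal/mol in electronic energy between the minima at the two ends of the path at B3LYP-D3(BJ)/def2-SVP in the gas phase.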